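`C[C:3]#[N+:1][CH2-:4].CC[C:8]#[C:9]C>>CC[C:8]1=[C:9](C)[CH2:4][N:1]=[C:3]1C`

`C[C:3]#[N+:1][CH2-:4].CO[C:8]#[C:9]C>>CO[C:8]1=[C:9](C)[CH2:4][N:1]=[C:3]1C`

The two reactions shown share their class: either one, taken from left to right as drawn, is a 1,3-dipolar cycloaddition of a nitrile ylide to an alkyne.

One group is swapped: the ethyl group on C8 of the ethyl member is a methoxy group on C8 of the methoxy member. The left-hand side of each reaction holds two molecules: the same nitrile ylide, `C[C:3]#[N+:1][CH2-:4]`, and an alkyne, `CC[C:8]#[C:9]C` in the ethyl member and `CO[C:8]#[C:9]C` in the methoxy member. The right-hand side of each is one molecule with a five-membered ring, `CC[C:8]1=[C:9](C)[CH2:4][N:1]=[C:3]1C` and `CO[C:8]1=[C:9](C)[CH2:4][N:1]=[C:3]1C`. Two bonds are new in both members: C3-C8 and C4-C9. No bond is gone outright: C8-C9 and N1-C3, triple bonds on the left, are double bonds on the right, and the formal charges on N1 and C4 are gone. The changed group sits directly on C8 on both sides: on an alkyne carbon on the left and on a ring carbon on the right, the atom that carries the new C3-C8 bond.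

Neither kind of energy has structures of its own: structures and harmonic frequencies are those of B3LYP-D3(BJ)/def2-SVP; two reaction energies within 1.0 kcal/mol of each other are too close to call; otherwise the more negative one is named as the lower; the level B3LYP-D3(BJ)/def2-SVP and the gas phase are common to the four reaction energies; a reaction energy is, for both members, the difference between the separate, relaxed molecules of the two sides, left-hand side subtracted from right-hand side; the conditions behind a free energy are an ideal gas at 1 atm for each molecule, and 298.15 K; a product that is one molecule has less free motion than the two reactants had, and only the free energy counts that loss of entropy.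

In electronic energy, -90.8 kcal/mol is computed as the reaction energy of the ethyl member, -98.9 kcal/mol as that of the methoxy member: the methoxy member is lower in reaction energy by 8.1 kcal/mol.

The ethyl member's reaction energy in free energy amounts to -70.6 kcal/mol, the methoxy member's to -78.1 kcal/mol, so that the methoxy member lies 7.5 kcal/mol lower.

Run the methoxy member's reaction forwards and the ethyl member's backwards, on paper: the energy of that exchange is the methoxy member's reaction energy less the ethyl member's.

The ethyl member's reaction energy shifts by +20.2 kcal/mol between electronic energy and free energy; the methoxy member's shifts by +20.8 kcal/mol; that takes the difference from -8.1 kcal/mol to -7.5 kcal/mol: a change of 0.6 kcal/mol.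

Within the class (330 counted pairs from 305 reactions), signs aside, the median is 19.2 kcal/mol for a reaction energy's shift and 0.4 kcal/mol for a difference's change, and 0.8 kcal/mol bounds the change in eight pairs out of ten; of 193 pairs with a lower member in electronic energy, that member is still the lower in free energy in 169, the other one in none, and the call is too close in 24; the pairs counted for the class include this pair.

For one more pair from the class, the difference in electronic energy is kept as the estimate in free energy, with 0.8 kcal/mol either way covering eight cases out of ten; the ranking is kept in 169 of 193 ranked pairs; one reaction energy alone shifts by 19.2 kcal/mol in the median, at least double the 0.4 kcal/mol of a difference; the 0.8 kcal/mol reflects how the differences scatter, not how accurate the harmonic treatment is.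

The rule, applied to this pair, misses by 0.6 kcal/mol, within the 0.8 kcal/mol allowed; the ranking is the same both times: the methoxy member lies lower in electronic energy and in free energy.

How often such an estimate holds was counted on some computed cases of the class; for further cases it may hold less often.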